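`C[Si](C)(C)[N:3]=[N+:6]=[N-:4].N#C[C:9](C#N)=[CH2:1]>>C[Si](C)(C)[N:3]1[N:6]=[N:4][C:9](C#N)(C#N)[CH2:1]1`

`N#CC[N:3]=[N+:6]=[N-:4].N#C[C:9](C#N)=[CH2:1]>>N#CC[N:3]1[N:6]=[N:4][C:9](C#N)(C#N)[CH2:1]1`

Read from left to right, both reactions drawn here are of one class: each is a 1,3-dipolar cycloaddition of an azide to an alkene.

The alkene is the same in both reactions: C1, a methylene end, is double-bonded to C9, which carries two cyano groups. The azide unit is also common to both, a chain of three nitrogen atoms in which N3 bears the substituent, N6 stands in the middle with a formal positive charge, and N4 ends the chain with a formal negative charge. In the trimethylsilyl member and the cyanomethyl member alike, two bonds form, N3-C1 and N4-C9, and no bond breaks: C1-C9 drops to a single bond, and N3-N6 drops to a single bond. The one group that is changed sits on N3, an atom that gains a bond. In the trimethylsilyl member it is a trimethylsilyl group, joined to N3 through silicon; in the cyanomethyl member it is a cyanomethyl group, joined to N3 through its methylene carbon, which carries one cyano group. Each product is a triazoline, a ring of five atoms running N3, N6, N4, C9, C1, with a double bond between N6 and N4, the two cyano groups on C9 and the changed group on N3.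

At 1.0 kcal/mol or less a gap counts as too close to call; the kind of energy and the medium stay the same throughout: electronic energy, in the gas phase; the zero of both barriers is the separated molecules; one set of geometries, from B3LYP-D3(BJ)/def2-SVP, serves both levels.

At M06-2X/def2-TZVP the calculation gives 16.7 kcal/mol for the trimethylsilyl member and 17.8 kcal/mol for the cyanomethyl member; between the two lies a gap of 1.1 kcal/mol, the trimethylsilyl member being the lower.

The trimethylsilyl member comes to a barrier of 15.1 kcal/mol at ωB97M-V/def2-TZVP, the cyanomethyl member to one of 16.1 kcal/mol: the two lie 1.0 kcal/mol apart, too close to call.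

The barriers move by -1.6 kcal/mol for the trimethylsilyl member and by -1.7 kcal/mol for the cyanomethyl member between M06-2X/def2-TZVP and ωB97M-V/def2-TZVP; taken as the cyanomethyl member's barrier less the trimethylsilyl member's, the gap is +1.1 kcal/mol at M06-2X/def2-TZVP and +1.0 kcal/mol at ωB97M-V/def2-TZVP, a move of 0.1 kcal/mol.

Across 490 counted pairs of 505 reactions in this class, the sizes of the moves have these medians: 2.3 kcal/mol for a barrier, 0.2 kcal/mol for a gap; for eight of ten gaps the move is 0.4 kcal/mol or less; where the gap is called at M06-2X/def2-TZVP, in 271 pairs, the order holds at ωB97M-V/def2-TZVP in 256, turns in none and is too close to call in 15; the count takes in this pair too.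

For a further pair of this class, carry the gap over from M06-2X/def2-TZVP to ωB97M-V/def2-TZVP unchanged and allow 0.4 kcal/mol, which covers eight cases of ten; a single barrier is another matter: its median move, 2.3 kcal/mol, is at least twice the gap's, 0.2 kcal/mol; what is counted is what the change of level does to a pair's gap, not the error of either level.

Worked on this pair: a move of 0.1 kcal/mol, within the allowance of 0.4 kcal/mol; and the order that is called at M06-2X/def2-TZVP cannot be called at ωB97M-V/def2-TZVP.

How often such an estimate holds was counted on some computed cases of the class; for further cases it may hold less often.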